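What path does the step `C[C:3](N)=[O:9].C[CH:1](N)[CH:7](N)[OH:2]>>N[CH:7]=[O:2].C[C:3](N)([OH:9])[CH:1](C)N` take, and how high is its barrier?

Start with the groups on the reacting atoms. In `C[C:3](N)=[O:9]`, C3 carries a methyl group and an amino group and is double-bonded to O9. In `C[CH:1](N)[CH:7](N)[OH:2]`, two neighbouring carbons are joined by a single bond, C7-C1. C1 carries a methyl group, an amino group and a hydrogen. C7 carries an amino group, a hydrogen and the hydroxyl group O2-H2. Comparing the two sides of the reaction gives the bonds that must change. C1-C3 forms and H2-O9 forms, while C7-C1 breaks and O2-H2 breaks. C7-O2 rises to a double bond, and C3-O9 drops to a single bond. The products are `N[CH:7]=[O:2]`, in which C7 keeps its amino group and its hydrogen, and `C[CH:1](N)[C:3](C)(N)[OH:9]`, in which C3 bears O9 with the former H2 on it and also C1 with its methyl and amino groups. So the carbon C1 moves from C7 to C3, and H2 moves from O2 to O9. The atoms C1, C7, O2, H2, O9 and C3 form a ring of six atoms at the transition state.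

The forecaster pictured one saddle point for this double shift. The forecaster reasoned that the amide carbonyl at C3 would be a poor electrophile because of its own nitrogen lone pair. It thought that a carbon shift through a cyclic arrangement would be costly, since the migrating carbon would have to be partly bonded to both partners at once. The forecaster judged that both features would push the barrier up. The forecaster reasoned that the light proton should move ahead of the heavy atoms. It expected O2-H2 to lengthen and the contact between O9 and H2 to form in the lead. The forecaster argued that alkoxide-like character on O2 would then push the cleavage of C7-C1. The forecaster expected C1-C3 to form last. That asymmetry should give the path two stages passing through one saddle point. The forecaster expected the transition state to sit midway, since the carbon exchange would be partly made and partly broken there.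

Now the path itself. The level is B3LYP-D3(BJ)/def2-SVP in the gas phase and the energies are given in electronic energy, unless something else is named; a barrier is counted from the complex of the two partners. Bond orders are Wiberg bond orders in the IAO basis.

On the climb the atoms to watch are H2, placed between O2 and O9, and C1, placed between C7 and C3. In the calculation, at 25% of the stretch of the path in which the bonds change the electronic energy at B3LYP-D3(BJ)/def2-SVP in the gas phase is 61.7 kcal/mol above the complex of the two partners, with C1-C3 at 2.88 Å (bond order 0.03), H2-O9 at 1.24 Å (0.39), C7-C1 at 2.43 Å (0.50), O2-H2 at 1.18 Å (0.48).

Where does the transition state lie? The transition state comes at 38% of the stretch of the path in which the bonds change. The blind forecast that the transition state would be central does not hold: judged by how far the bond changes have come, the transition state is late.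

How high is that saddle point? The climb to it comes out as a 67.6 kcal/mol barrier in electronic energy above the complex of the two partners at B3LYP-D3(BJ)/def2-SVP in the gas phase. A second calculation on these geometries gives a 77.1 kcal/mol barrier in electronic energy above the complex of the two partners at ωB97M-V/def2-TZVP//B3LYP-D3(BJ)/def2-SVP in the gas phase. As to the height, the blind forecast of 38.0 kcal/mol for the barrier in electronic energy above the complex of the two partners at B3LYP-D3(BJ)/def2-SVP in the gas phase was 29.6 kcal/mol too low.

Do the bonds change together or one after the other? Along the path C7-C1 changes before C1-C3. C7-C1 is half changed at 26% of the stretch of the path in which the bonds change, and C1-C3 is half changed at 56% of that stretch. Along the path H2-O9 changes before C1-C3, and along the path O2-H2 and H2-O9 change together. The blind forecast that the path would run in two stages does not hold: the path runs in one stage. For the sequence of the proton transfer and the cleavage, the forecast that O2-H2 would change before C7-C1 along the path stays open: the calculation does not settle it.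

What remains to look at is the new bond between C1 and C3. Next, at 99% of the stretch of the path in which the bonds change the electronic energy at B3LYP-D3(BJ)/def2-SVP in the gas phase is 32.1 kcal/mol above the complex of the two partners, with C1-C3 at 1.70 Å (bond order 0.87), H2-O9 at 0.98 Å (0.78), C7-C1 at 3.45 Å (0.00), O2-H2 at 1.78 Å (0.09).

At 99% of that stretch the path is not yet at its end: the energy there lies 28.4 kcal/mol above the minimum at the product end of the path. The step has a reaction energy in electronic energy between the minima at the two ends of the path at B3LYP-D3(BJ)/def2-SVP in the gas phase that comes to 3.7 kcal/mol.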